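`N#CC[N:3]=[N+:1]=[N-:2].COC[C:4]#[CH:7]`

N3-C7 and N2-C4 are the two bonds that have to be made in `N#CC[N:3]=[N+:1]=[N-:2].COC[C:4]#[CH:7]>>COC[c:4]1[n:2][n:1][n:3](CC#N)[cH:7]1`.

As drawn, from left to right, this step is a 1,3-dipolar cycloaddition of an azide to an alkyne.

Does any bond have to break? As drawn, none does. The three nitrogens stay joined in one chain, and C7 stays bonded to C4. C7-C4 is a triple bond in the alkyne and a ring bond in the product. N1-N2 remains a bond between the same two atoms, so the drawn change at this pair of atoms is one of ring membership.

What is the azide? Its three nitrogens run in the sequence N3, N1, N2. The central atom N1 has a formal positive charge, and the end atom N2 has a formal negative charge. N3 carries a methylene group, and that methylene group carries a cyano group, which together make a cyanomethyl group. N2 has no substituent.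

What is the alkyne? C4 and C7 are its two triple-bonded carbons. C7 is the terminal carbon and bears a hydrogen. C4 bears a methylene group, which is linked through an oxygen to a methyl group, and this is a methoxymethyl group.

Which end meets which? N3, the nitrogen with the cyanomethyl group, bonds to C7, the carbon with the hydrogen. N2, the bare end of the azide, bonds to C4, the carbon with the methoxymethyl group.

What is new in the product? It holds one new five-membered ring, closed by N3-C7 and N2-C4, and the formal charges of the azide are gone. N3 now bears three ring and chain bonds, with the cyanomethyl group still on it; C4 has the methoxymethyl group and C7 its hydrogen.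

Electronic energies in the gas phase, barriers from the separated molecules; both levels on geometries from B3LYP-D3(BJ)/def2-SVP. This step's barrier reads 17.0 kcal/mol at B3LYP/def2-SVP and 12.0 kcal/mol at B3LYP-D3(BJ)/def2-SVP, a move by -5.0 kcal/mol. Over 131 steps of the class, computed alike, that change has a median of -6.6 kcal/mol; its middle eight tenths run from -8.0 kcal/mol to -5.2 kcal/mol: this step lies over the upper end of that span. For a next step of this class computed alike: add the class's median to the barrier at B3LYP/def2-SVP and allow for 1.4 kcal/mol: in eight of ten or more of these steps the sum lay that near the barrier at B3LYP-D3(BJ)/def2-SVP. On this step itself 17.0 kcal/mol with the median added gives 10.4 kcal/mol, 1.6 kcal/mol from the 12.0 kcal/mol at B3LYP-D3(BJ)/def2-SVP: outside that allowance; with nothing added the two barriers lie 5.0 kcal/mol apart; this step is itself among the 131 steps counted.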